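Let us put on the board what the forecaster could see, and what it could not. It had the two drawn structures, `C[O:2][C:6](O)(O)[CH2:4][O:8]N` and `C[O:2][CH2:4][C:6](O)(O)[O:8]N`, the list of bonds that change, and the level and medium of the calculation. It had no number from the calculation at all.

What do the structures say by themselves? C6 carries two hydroxyl groups and the methoxy oxygen O2. Its neighbour C4 is a methylene carbon that carries O8, the oxygen of the aminooxy group. In the product the two oxygens have swapped carbons. C6-O2 breaks and C4-O8 breaks, while C4-O2 forms and C6-O8 forms. The carbon-carbon link between C4 and C6 is drawn on both sides of the arrow, and the reacting atoms close a ring of four atoms at the saddle point.

Now the reasoning. The forecaster pictured both oxygens bridging the two carbons at once, and it reasoned that poor overlap in such an arrangement should make the climb costly. It thought that the two hydroxyl groups would steady positive charge on the carbon that bears them while the methoxy oxygen departs, and that this should take something off the cost. The forecaster argued that the methylene carbon would offer no such help, so that its oxygen would have to be pushed across. It expected the weak bond between oxygen and nitrogen to make the aminooxy oxygen a somewhat better migrating group. The forecaster reasoned that nothing in the gas phase would pay for the separation of charge. Reactant and product have the same kinds of bonds, so the forecaster expected a central transition state. Both new bonds should be long and alike in the forecaster's view, and the one to the methylene carbon was expected to be the longer of the two.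

We start with the geometry. In the reactant minimum we find C6-O2 at 1.41 Å at the reactant end of the path and C4-O8 at 1.40 Å. We then walk to the saddle point, where the optimised structure has C6-O8 at 2.16 Å at the transition state. The forecast of 1.95 Å for C6-O8 was 0.21 Å too short. The other new bond is the one to the methylene carbon, and here we read C4-O2 at 1.87 Å. For this second distance, the forecast of 2.05 Å for C4-O2 was 0.18 Å too long. Side by side, C6-O8 at the transition state, 2.16 Å, is longer than C4-O2, 1.87 Å. The two departing bonds stand at C6-O2 at 2.14 Å at the transition state and C4-O8 at 1.88 Å.

How far has each bond come? One convention goes on the board beforehand: the bond orders are of Wiberg's kind, in the IAO basis and the charges are IAO charges, at B3LYP-D3(BJ)/def2-SVP. With that settled, C6-O2 has made 84% of its change in bond order at the transition state, and C4-O8 has made 59% of its change in bond order. Of the new bonds, C4-O2 has made 42% of its change in bond order, and C6-O8 has made 16% of its change in bond order. At C6 itself, C6-O2 is further along than C6-O8 at the transition state. The oxygens are worth a look as well. O2 goes from -0.42 e on O2 at the reactant end of the path to -0.57 e on O2 at the transition state. For O8 the pair is -0.32 e on O8 at the reactant end of the path and -0.50 e on O8 at the transition state. As a single measure of the whole set, on average the four forming and breaking bonds stand at 50% of their change in bond order. On where the saddle point lies along the path: the blind forecast that the transition state would be central holds: the saddle point is central.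

The motion across the top has a single imaginary frequency of 728i cm-1. In that mode C4-O8 makes up 43% of the stretching of the four forming and breaking bonds in the imaginary mode, and C4-O2 makes up 42% of the stretching of the four forming and breaking bonds in the imaginary mode.

That leaves the energy, and we need a convention for it: what follows is electronic energy at M06-2X/def2-TZVP on geometries from B3LYP-D3(BJ)/def2-SVP in the gas phase wherever nothing else is named, with each barrier counted from the minimum at the reactant end of the path. Between the two minima we get a -2.2 kcal/mol reaction energy in electronic energy between the minima at the two ends of the path at M06-2X/def2-TZVP//B3LYP-D3(BJ)/def2-SVP in the gas phase. For the height of the saddle point, the barrier in electronic energy above the minimum at the reactant end of the path in the gas phase, always with the saddle point and the minima on both sides as optimised at B3LYP-D3(BJ)/def2-SVP, comes to 73.9 kcal/mol at B3LYP-D3(BJ)/def2-SVP, 78.5 kcal/mol at ωB97M-V/def2-TZVP and 83.1 kcal/mol at M06-2X/def2-TZVP. The blind forecast of 45.0 kcal/mol for the barrier in electronic energy above the minimum at the reactant end of the path at M06-2X/def2-TZVP//B3LYP-D3(BJ)/def2-SVP in the gas phase was 38.1 kcal/mol too low.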